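`[N-:4]=[N+:1]=[O:7].COC(OC)[CH:9]=[CH2:2]`

The ring of atoms in which the bonds change has five members, O7, N1, N4, C2 and C9, drawn from the two molecules of this reaction: `[N-:4]=[N+:1]=[O:7].COC(OC)[CH:9]=[CH2:2]>>COC(OC)[C@H:9]1[O:7][N:1]=[N:4][CH2:2]1`. One molecule is nitrous oxide, a chain of three atoms with double bonds along it: the terminal nitrogen N4 carries the formal negative charge, the central nitrogen N1 carries the formal positive charge, and O7 stands at the other end. The other molecule is a terminal alkene. Its double bond joins the methylene end C2, which bears two hydrogens, to C9, which bears one hydrogen and a dimethoxymethyl group. The central carbon of that group stands next to the reacting atoms and carries two methoxy groups and one hydrogen. Two bonds form: O7-C9 joins the oxygen end of the chain to the substituted alkene carbon, and N4-C2 joins the nitrogen end to the methylene carbon. O7-N1 drops to a single bond, and C9-C2 drops to a single bond. The product has a new five-membered ring and no formal charges, with C9 now bearing the ring oxygen and C2 now bearing a ring nitrogen. Of this reaction's class 32 reactions are computed by us and summarised on a card (the numbers of one class's reactions, counted together); each is, as drawn, a 1,3-dipolar cycloaddition of nitrous oxide to an alkene; they all pair nitrous oxide with N-allylmaleimide, or a monosubstituted or 1,1-disubstituted alkene; of each the card counts the path that bonds the substituted carbon of the alkene to the oxygen end of the dipole. Electronic energies throughout, at ωB97M-V/def2-TZVP//B3LYP-D3(BJ)/def2-SVP in the gas phase; barriers are measured from the separated molecules. Eight of ten barriers of the card lie between 27.0 kcal/mol and 28.4 kcal/mol; the median is 27.8 kcal/mol. Estimating each member by the median of all the others gives a mean absolute error of 0.6 kcal/mol, and 97% of the members come out within two kcal/mol. This reaction's own estimate, made without it, is 27.8 kcal/mol. This reaction's own calculation finds a barrier of 27.8 kcal/mol. Among the card's barriers this one lies inside the span that holds eight of ten. The estimate meets the calculated barrier to the tenth; the card's mean error is 0.6 kcal/mol. At the saddle point, for O7-C9 eight of ten of the card's reactions have 2.11 Å to 2.23 Å, the card estimates 2.13 Å, and the calculation gives 2.09 Å; for N4-C2 eight of ten of the card's reactions have 1.91 Å to 2.01 Å, the card estimates 1.97 Å, and the calculation gives 2.00 Å.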